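B: How much of the new bond exists at the top of the barrier in this step?

A: Start from the drawing: `N#C[C-:5]([N+:3](c1ccccc1)=[CH2:4])[C:8](C1OCCO1)=[O:9]>>N#C[C:5]1=[C:8](C2OCCO2)[O:9][CH2:4][N:3]1c1ccccc1`. The step drawn here, read from left to right, is a ring closure of an acyl azomethine ylide to a 4-oxazoline.

B: Read it for me. What differs between the two sides?

A: On the left, C5 carries the negative formal charge and N3 the positive one. C5 also bears the cyano group and the carbonyl carbon C8. N3 bears the phenyl group, and C4 is a methylene end, doubly bonded to N3. C8 holds the carbonyl oxygen O9 and a dioxolane ring. On the right, C4-O9 forms. N3-C4 drops to a single bond, C8-O9 drops to a single bond, and C5-C8 rises to a double bond. The product has a new five-membered ring and carries no formal charges. Its ring atoms are C5, C8, O9, C4 and N3.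

B: Then two things are open. Does the new bond form while the others shift, or does one change run on its own? And what do the charges on the two reacting ends do on the way up?

A: Take the geometry of the new bond to begin with. The optimised saddle point has a C4-O9 distance of 2.01 Å at the transition state, and the path ends with a C4-O9 distance of 1.44 Å at the product end of the path.

B: And in terms of bond order?

A: Charges are IAO charges and bond orders are Wiberg bond orders in the IAO basis, at B3LYP-D3(BJ)/def2-SVP. The transition state carries a bond order of 0.39 for C4-O9 at the transition state, and C4-O9 has covered 35% of the way to its product bond order.

B: What about the bonds that shift around it?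

A: At that same point the calculation has a bond order of 1.40 for N3-C4, a bond order of 1.45 for C8-O9 and a bond order of 1.36 for C5-C8. Along the path the bonds change in one stage, and this is an early transition state.

B: Now the charges, on both ends.

A: The methylene carbon starts with -0.19 e on C4 at the reactant end of the path and then carries -0.02 e on C4 at the transition state. The oxygen starts with -0.46 e on O9 at the reactant end of the path and then carries -0.42 e on O9 at the transition state.

B: Is this structure a genuine saddle point?

A: It has a single imaginary frequency of 268i cm-1.

B: Then the climb. How high is it?

A: Here the level is ωB97M-V/def2-TZVP//B3LYP-D3(BJ)/def2-SVP in the gas phase, energies are told in electronic energy and a barrier is measured from the reactant at its lowest located minimum, save where something else is named. The climb to the transition state comes out as a 5.2 kcal/mol barrier at ωB97M-V/def2-TZVP//B3LYP-D3(BJ)/def2-SVP in the gas phase, in electronic energy, above the reactant at its lowest located minimum.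

B: And where does the step end?

A: The ring closes with a reaction energy of -11.7 kcal/mol at ωB97M-V/def2-TZVP//B3LYP-D3(BJ)/def2-SVP in the gas phase, in electronic energy, between the reactant and the product, each at its lowest located minimum.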